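In `C[CH-:3]/[NH+:5]=[CH:2]/O` a methyl group sits on C3 and a hydroxyl group on C2, and N5 stands between these two carbons; the second molecule, `C[CH3:7]`, is ethane, with H7 on C7 and a methyl group next to C7. The reaction as drawn is `C[CH-:3]/[NH+:5]=[CH:2]/O.C[CH3:7]>>C[CH:3]([NH:5][CH2:2]O)[CH2:7]C`. In this step a carbon-carbon bond forms, a carbon-hydrogen bond forms, a carbon-hydrogen bond breaks and a carbon-nitrogen double bond becomes a single bond; the steps of its class, steps that start from two molecules, taken from a public data set and computed anew, all share this pattern of bonds between the same elements. The class takes in which changing bonds share an atom and leaves out all else in a structure; in size the members go up to 10 non-hydrogen atoms. The first molecule is an open chain: C3 bears a formal negative charge and one hydrogen beside its methyl group. N5 bears a formal positive charge and one hydrogen, and is drawn with a double bond to C2. C2 carries one hydrogen beside its hydroxyl group. Ethane carries no formal charge, and C7 has three hydrogens, H7 among them. C3-C7 forms and joins the two molecules, C7-H7 breaks, and C2-H7 forms in the same step. The two new bonds stand at the two ends of the chain of C3, N5 and C2. In the product, `C[CH2:7][CH:3](C)[NH:5][CH2:2]O`, C3 bears a new ethyl group, built from C7 and its methyl group, and C2 bears the former H7 as its second hydrogen; the formal charges are gone, and N5 is held by single bonds to C3 and C2. The two barriers told here count from the separated molecules; in this class two molecules meet at the saddle point; all at B3LYP-D3(BJ)/def2-SVP in the gas phase, the geometries and harmonic frequencies too. To the electronic barrier is added the change in zero-point energy, the energy that a molecule's vibrations keep even at absolute zero. -0.8 kcal/mol: that is the correction of this step, whose barrier is 32.5 kcal/mol in electronic energy and 31.7 kcal/mol with zero-point energy. Counted over 64 of the class's steps, the correction has a median of -0.9 kcal/mol; the middle four fifths reach from -1.6 kcal/mol to -0.2 kcal/mol; the step told here lies inside that range. A margin of 0.7 kcal/mol around the electronic barrier less 0.9 kcal/mol took in at least four in five of these steps: keep it for a further step. Here: 32.5 kcal/mol less 0.9 kcal/mol leaves 31.6 kcal/mol, against 31.7 kcal/mol computed: 0.1 kcal/mol apart, inside the margin.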